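In `C[C:1]1=[CH:4][S:6][C@H:9]1C1CC1>>C/[C:1]([CH:4]=[S:6])=[CH:9]\C1CC1` one bond has to break, S6-C9, and no pair of atoms that starts out unjoined has to be joined. The remaining work lies in the bonds of the ring that stay: S6-C4 rises to a double bond, C1-C9 rises to a double bond, and C4-C1 drops to a single bond. As drawn, from left to right, this step is a four-electron ring opening of a 2H-thiete.

The reactant `C[C:1]1=[CH:4][S:6][C@H:9]1C1CC1` holds a four-membered ring of one sulfur atom and three carbon atoms. Read round that ring, the labelled atoms run C1, C4, S6, C9 and back to C1, with the ring double bond between C1 and C4. The methyl group stands on C1, a single hydrogen on C4, and the cyclopropyl group and a hydrogen on C9, which is a stereocentre as drawn. In the product `C/[C:1]([CH:4]=[S:6])=[CH:9]\C1CC1` the sulfur ring is gone and the chain reads S6, C4, C1, C9. S6 is then bonded to C4 alone, C1 keeps its methyl group, C9 keeps its cyclopropyl group, and the drawing fixes the geometry of the double bond between C1 and C9. The structures give these changes and leave their course open.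

For all that comes next, unless something else is named, barriers are counted from the minimum at the reactant end of the path and given in electronic energy, in the gas phase, at B3LYP-D3(BJ)/def2-SVP. For the bonds, by bond order is meant the Wiberg bond order in the IAO basis, by charge the IAO charge.

What do the length and the bond order of S6-C9 show on the way along the path? Once 51% of the stretch of the path in which the bonds change lies behind, the electronic energy at B3LYP-D3(BJ)/def2-SVP in the gas phase has come to 19.3 kcal/mol above the minimum at the reactant end of the path; S6-C9 measures 2.45 Å (bond order 0.59). Where does the transition state lie? The transition state lies at 55% of the stretch of the path in which the bonds change. How far has the bond change come there? Judged by how far the bond change has come at the transition state, 50% (under 40% early, over 60% late), the transition state is central; the per cent of the stretch says where it lies on the way, which is another measure. And by what point has S6-C9 alone made half of its change? S6-C9 has made half of its change by 55% of the stretch of the path in which the bonds change. How high is the barrier? The climb comes out as a barrier that comes to 19.5 kcal/mol above the minimum at the reactant end of the path, in electronic energy at B3LYP-D3(BJ)/def2-SVP in the gas phase. Beside it stands a barrier that comes to 25.5 kcal/mol above the minimum at the reactant end of the path, in electronic energy at ωB97M-V/def2-TZVP//B3LYP-D3(BJ)/def2-SVP in the gas phase.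

The path has a single stage.

Then S6-C9 is again the bond to look at, and once 97% of the stretch of the path in which the bonds change lies behind, the electronic energy at B3LYP-D3(BJ)/def2-SVP in the gas phase has come to 10.2 kcal/mol above the minimum at the reactant end of the path; S6-C9 measures 2.80 Å (bond order 0.19). The path goes on beyond the point at 97% of that stretch: the energy there is still 17.5 kcal/mol above the minimum at the product end of the path. The calculation finds a -7.3 kcal/mol reaction energy between the minima at the two ends of the path, in electronic energy at B3LYP-D3(BJ)/def2-SVP in the gas phase.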